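`CCOC(=O)[C:6]1=[C:3](C(F)(F)F)[C@H:9]2CC[C@@H:1]1[C:8]2=[O:4]>>CCOC(=O)[C:6]1=[CH:1]CC[CH:9]=[C:3]1C(F)(F)F.[C-:8]#[O+:4]`

`CCC[C:6]1=[C:3](C(F)(F)F)[C@H:9]2CC[C@@H:1]1[C:8]2=[O:4]>>CCC[C:6]1=[CH:1]CC[CH:9]=[C:3]1C(F)(F)F.[C-:8]#[O+:4]`

Taken from left to right as drawn, the one reaction is a cheletropic loss of carbon monoxide from a cyclic ketone to a diene and so is the other.

The two drawings differ in one group on C6: the ethoxycarbonyl member carries an ethoxycarbonyl group there, the propyl member a propyl group. On the left-hand side of each reaction stands one bicyclic ketone: a ring of six carbon atoms, made up of C6, C3, C9, two methylene carbons and C1, with a double bond between C3 and C6 and with the carbonyl carbon C8 as a one-atom bridge between C1 and C9. On the right-hand side stand two molecules, a cyclohexadiene and carbon monoxide, the latter made up of C8 and O4. The same bonds change in both members. C9-C8 and C1-C8 break, and the bridge is gone. C9-C3 rises to a double bond. C6-C1 rises to a double bond. C3-C6 drops to a single bond. C8-O4, a double bond on the left-hand side, is a triple bond on the right-hand side. The changed group sits on C6, an atom whose bonds change. On the left-hand side C6 is the neighbour of C1 and lies two bonds from C8. On the right-hand side C6 is an inner carbon of the diene, between C1 and C3.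

A difference of 1.0 kcal/mol or less is too close to call; above that, the lower reaction energy is the more negative or less positive one; the four reaction energies are electronic energies, computed for the gas phase; the four numbers rest on the structures optimised at B3LYP-D3(BJ)/def2-SVP; either member's reaction energy is a difference between the separate, relaxed molecules of the two sides: right-hand side less left-hand side.

The reaction energies at M06-2X/def2-TZVP are 3.0 kcal/mol (the ethoxycarbonyl member) and 6.2 kcal/mol (the propyl member); the two differ by 3.2 kcal/mol, with the ethoxycarbonyl member the lower.

At ωB97M-V/def2-TZVP the ethoxycarbonyl member shows a reaction energy of 5.8 kcal/mol, the propyl member one of 8.9 kcal/mol, so that the ethoxycarbonyl member lies 3.1 kcal/mol lower.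

The difference, the propyl member's reaction energy less the ethoxycarbonyl member's, is what a formal exchange would cost or give: the propyl member's reaction forwards together with the ethoxycarbonyl member's backwards.

The step from M06-2X/def2-TZVP to ωB97M-V/def2-TZVP changes the reaction energy of the ethoxycarbonyl member by +2.8 kcal/mol and that of the propyl member by +2.7 kcal/mol: the difference goes from +3.2 kcal/mol to +3.1 kcal/mol, a change of 0.1 kcal/mol.

Within the class (320 counted pairs from 264 reactions), one reaction energy shifts by 1.8 kcal/mol and a pair's difference by 0.3 kcal/mol (median sizes); in eight pairs out of ten the difference changes by 0.5 kcal/mol at most; 173 pairs can be ranked at M06-2X/def2-TZVP, and at ωB97M-V/def2-TZVP the ranking is unchanged in 154, reversed in none and lost, as too close, in 19; this pair is part of that count.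

Looking ahead to the next pair of this class, take the difference at ωB97M-V/def2-TZVP to be its value at M06-2X/def2-TZVP: within 0.5 kcal/mol of that value eight times out of ten; the lower member stays the lower in 154 of 173 pairs that can be ranked; single reaction energies are shifted at least twice as much, 1.8 kcal/mol against 0.3 kcal/mol in the median; what is measured is the change of level, not the error of either level.

In this pair the difference changes by 0.1 kcal/mol, within the rule's 0.5 kcal/mol; at M06-2X/def2-TZVP as at ωB97M-V/def2-TZVP, the lower reaction energy belongs to the ethoxycarbonyl member.

How often such an estimate holds was counted on some computed cases of the class; for further cases it may hold less often.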